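`N#C[C:6]1=[C:4](C#N)[C@:10]2(c3cccc(Cl)c3)[CH:7]=[CH:1][C@H:9]1[CH2:2][CH2:5]2`

Take nothing on trust and start with the drawing. C10 carries a chlorophenyl group and stands next to C4, which bears a cyano group. C9 carries one hydrogen and stands next to C6, which bears the other cyano group. C4 and C6 share one double bond, C1 and C7 share the other, and C2 and C5 form the saturated bridge between C9 and C10. The whole step, as drawn, is `N#C[C:6]1=[C:4](C#N)[C@:10]2(c3cccc(Cl)c3)[CH:7]=[CH:1][C@H:9]1[CH2:2][CH2:5]2>>N#C[c:6]1[c:4](C#N)[c:10](-c2cccc(Cl)c2)[cH:7][cH:1][cH:9]1.[CH2:2]=[CH2:5]`. The step drawn here, read from left to right, is a retro-Diels-Alder loss of an alkene from a bicyclooctadiene to an arene. C10-C5 and C9-C2 break, C2 and C5 leave as `C=C`, and C10, C4, C6, C9, C1 and C7 stay joined as the ring of `N#Cc1cccc(-c2cccc(Cl)c2)c1C#N`.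

What should one make of that from the structures alone? The forecaster reasoned that gaining an arene would make the reaction strongly downhill. It concluded that this pull should make the transition state early. It argued that two bonds would have to stretch before the ring gained anything. It expected the gain from the arene and the two cyano groups to temper the barrier. Would the two bonds go alike? The forecaster judged them unequal. C10 would have the aryl ring to spread any developing charge or radical character, and C9 would have no such help. C10-C5 should therefore stretch first, with C9-C2 expected to follow. The forecaster thought that a diradical would have no reason to persist, so it expected one stage with a single transition state.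

Now test all of it. Barriers are counted from the minimum at the reactant end of the path; unless something else is named they are given in electronic energy, in the gas phase, at B3LYP-D3(BJ)/def2-SVP. Bond orders are Wiberg bond orders in the IAO basis. How far along are C10-C5 and C9-C2 partway up the climb? At 27% of the stretch of the path in which the bonds change the electronic energy at B3LYP-D3(BJ)/def2-SVP in the gas phase is 22.5 kcal/mol above the minimum at the reactant end of the path, with C10-C5 at 2.03 Å (bond order 0.65), C9-C2 at 1.81 Å (0.76). And the top of the climb, where C10-C5 and C9-C2 give way: how high does it stand? The calculation puts it at a barrier of 28.2 kcal/mol in electronic energy above the minimum at the reactant end of the path at B3LYP-D3(BJ)/def2-SVP in the gas phase. Set beside it stands a barrier of 35.1 kcal/mol in electronic energy above the minimum at the reactant end of the path at ωB97M-V/def2-TZVP//B3LYP-D3(BJ)/def2-SVP in the gas phase. On the height of the climb, the blind forecast of 31.0 kcal/mol for the barrier in electronic energy above the minimum at the reactant end of the path at B3LYP-D3(BJ)/def2-SVP in the gas phase was 2.8 kcal/mol too high.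

Where on the path does that top lie? The transition state comes at 46% of the stretch of the path in which the bonds change. The blind forecast that the transition state would be early does not hold: judged by how far the bond changes have come, the transition state is central. Do C10-C5 and C9-C2 change one after the other? C10-C5 is half changed at 42% of the stretch of the path in which the bonds change, and C9-C2 is half changed at 48% of that stretch. The blind forecast that C10-C5 would change before C9-C2 along the path has the numbers leaning in its favour: they put C10-C5 ahead, though not by enough on every measure for a firm call. As to the shape of the profile, the forecast that the path would run in one stage holds: the path runs in one stage.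

What remains of C10-C5 and C9-C2 at the far side of the top? At 99% of the stretch of the path in which the bonds change the electronic energy at B3LYP-D3(BJ)/def2-SVP in the gas phase is 8.6 kcal/mol above the minimum at the reactant end of the path, with C10-C5 at 2.64 Å (bond order 0.05), C9-C2 at 2.60 Å (0.05). At 99% of that stretch the path is not yet at its end: the energy there lies 13.8 kcal/mol above the minimum at the product end of the path. The calculation finds a reaction energy in electronic energy between the minima at the two ends of the path at B3LYP-D3(BJ)/def2-SVP in the gas phase that comes to -5.2 kcal/mol.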